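For the step `FC(F)(F)[n:4]1[n:1][n:8][c:7](-c2ccccc2)[n:9]1>>FC(F)(F)[N-:4][N+:9]#[C:7]c1ccccc1.[N:1]#[N:8]`, how high is the barrier at each of several levels of theory on the same optimised structures, and how far does each level lie from the level of the geometry?

Two bonds have to break, C7-N8 and N4-N1, and no bond forms between atoms that were apart. C7-N9 ends as the triple bond of the drawn product, and N1-N8 ends as the triple bond of dinitrogen. In the drawn product N4 carries a formal negative charge and N9 a formal positive one. As drawn, from left to right, this step is a loss of dinitrogen from a 2,5-disubstituted tetrazole to a nitrile imine.

The reactant `FC(F)(F)[n:4]1[n:1][n:8][c:7](-c2ccccc2)[n:9]1` is a five-membered ring of N4, N1, N8, C7 and N9, with the trifluoromethyl group on N4 and the phenyl group on C7. Breaking C7-N8 and N4-N1 cuts the N1-N8 unit out of this ring, and what stays is the open chain `FC(F)(F)[N-][N+]#Cc1ccccc1`, beside `N#N`. The saddle point and the minima on both sides were optimised at B3LYP-D3(BJ)/def2-SVP in the gas phase, and every other level is a single point on those geometries. Two things stay open. How high does the saddle point stand above the reactant at each level? And by how much does each single point move that barrier away from the number of the optimising level?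

Barriers are counted from the reactant at its lowest located minimum; unless something else is named they are given in electronic energy, in the gas phase, at B3LYP-D3(BJ)/def2-SVP. For the step in question the calculation comes to a barrier of 31.1 kcal/mol in electronic energy above the reactant at its lowest located minimum at B3LYP-D3(BJ)/def2-SVP in the gas phase. Now the single points on those structures. The first brings a barrier of 30.9 kcal/mol in electronic energy above the reactant at its lowest located minimum at B3LYP/6-31G(d)//B3LYP-D3(BJ)/def2-SVP in the gas phase. A second single point gives a barrier of 31.2 kcal/mol in electronic energy above the reactant at its lowest located minimum at B3LYP/def2-SVP//B3LYP-D3(BJ)/def2-SVP in the gas phase. The third yields a barrier of 26.4 kcal/mol in electronic energy above the reactant at its lowest located minimum at B3LYP-D3(BJ)/def2-TZVP//B3LYP-D3(BJ)/def2-SVP in the gas phase. The last of the set comes to a barrier of 41.5 kcal/mol in electronic energy above the reactant at its lowest located minimum at ωB97X-D/def2-SVP//B3LYP-D3(BJ)/def2-SVP in the gas phase.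

What of the two sides of the reaction, the ring on the left and the two separate molecules on the right? Here the calculation assigns a reaction energy of 11.0 kcal/mol in electronic energy between the separate, relaxed molecules of the two sides at B3LYP-D3(BJ)/def2-SVP in the gas phase. The first single point brings a reaction energy of 8.6 kcal/mol in electronic energy between the separate, relaxed molecules of the two sides at B3LYP/6-31G(d)//B3LYP-D3(BJ)/def2-SVP in the gas phase. From the second comes a reaction energy of 6.9 kcal/mol in electronic energy between the separate, relaxed molecules of the two sides at B3LYP/def2-SVP//B3LYP-D3(BJ)/def2-SVP in the gas phase. The third gives a reaction energy of 2.1 kcal/mol in electronic energy between the separate, relaxed molecules of the two sides at B3LYP-D3(BJ)/def2-TZVP//B3LYP-D3(BJ)/def2-SVP in the gas phase. The last of the set yields a reaction energy of 17.4 kcal/mol in electronic energy between the separate, relaxed molecules of the two sides at ωB97X-D/def2-SVP//B3LYP-D3(BJ)/def2-SVP in the gas phase.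

How far does each barrier lie from that of the optimising level? Take the single points in the same order as before. Set against B3LYP-D3(BJ)/def2-SVP, B3LYP/6-31G(d)//B3LYP-D3(BJ)/def2-SVP moves the barrier, counted from the reactant at its lowest located minimum, by 0.2 kcal/mol, which counts as about the same, both in electronic energy in the gas phase. For the second single point, set against B3LYP-D3(BJ)/def2-SVP, B3LYP/def2-SVP//B3LYP-D3(BJ)/def2-SVP moves the barrier, counted from the reactant at its lowest located minimum, by 0.1 kcal/mol, which counts as about the same, both in electronic energy in the gas phase. For the third, set against B3LYP-D3(BJ)/def2-SVP, B3LYP-D3(BJ)/def2-TZVP//B3LYP-D3(BJ)/def2-SVP lowers the barrier, counted from the reactant at its lowest located minimum, by 4.6 kcal/mol, both in electronic energy in the gas phase. And for the last of the set, set against B3LYP-D3(BJ)/def2-SVP, ωB97X-D/def2-SVP//B3LYP-D3(BJ)/def2-SVP raises the barrier, counted from the reactant at its lowest located minimum, by 10.4 kcal/mol, both in electronic energy in the gas phase.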